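Start with what sits next to the metal in this step: `[Pd:6](<-[P:2](C(C)(C)C)(c1c(-c2ccccc2)cccc1)C(C)(C)C)([Cl:5])[CH2:4][CH2:3]c1cccc(Br)c1N(CC(C)=C)C1=NCCN1>>[PdH:6]<-1([Cl:5])(<-[CH:3](=[CH2:4]1)c1cccc(c1N(C1NCCN=1)CC(C)=C)Br)<-[P:2](C(C)(C)C)(c1c(cccc1)-c1ccccc1)C(C)(C)C`. In the starting complex Pd6 bears a biphenylyl di-tert-butylphosphine and chloride. The alkyl arm on Pd6 runs through C4 to C3, which holds an aryl ring bearing a bromo group and a nitrogen; that nitrogen carries a methylallyl group and an imidazoline ring. As drawn, the step is a beta-hydride elimination at palladium. In the drawing Pd6-H3 forms while C3-H3 breaks; C3 joins Pd6 as part of the bound alkene. It is not drawn, but at the start H3 and C3 are already held by Pd6, an agostic contact. The energies and coordinates stem from OrbMol v2, a neural network potential. On Pd6, C4 lies opposite P2 at the start and the former H3 opposite Cl5 at the end; forms with the ligands rearranged were not computed.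

The forecaster had the drawing, the type of step and a note on the start, and no number. It read the start as already agostic, with the bond that had to break occupying the vacant site, so little reorganisation remained and the step looked like a slide of H3 from C3 toward the metal, with C3 moving in. That pointed it to a small barrier. It took the phosphine as keeping the metal low-coordinate, which favoured the contact, though it also crowded the forming alkene. It judged that P2 weakened the bond from Pd6 to C4 and helped it turn into a softer alkene contact, and that the hydride ended in a comfortable place opposite chloride. The heavily ortho-substituted ring on C3 seemed able to stabilise the new alkene yet unable to lie flat easily, and trading a strong metal-carbon bond and the agostic contact for a hydride and an alkene opposite phosphine looked slightly uphill overall. At the saddle point it pictured the hydride forming early, with Pd6-H3 almost complete and C3-H3 substantially broken.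

Now the calculation. OrbMol v2 aims to copy ωB97M-V/def2-TZVPD, and a small network taught at this level on similar steps corrected the electronic energies. Zero-point energy is missing from the electronic energies, and a hydrogen moves in this step. Barriers count from the starting minimum, as gas-phase electronic energy. This step has a 3.3 kcal/mol barrier. The barrier rests on a single starting conformer. The guess of 5.5 kcal/mol for the barrier turned out 2.2 kcal/mol too high. The step ends 1.6 kcal/mol below its start. The guess for end minus start, 3.0 kcal/mol, turned out 4.6 kcal/mol too high.

The bonds tell the rest of the story. C3-H3 is 1.20 Å at the start and 1.64 Å at the saddle point. The guess for C3-H3 at the saddle point, 1.50 Å, was 0.14 Å too short. At the saddle point Pd6-H3 is 1.56 Å, at the end 1.52 Å. On Pd6-H3 at the saddle the forecaster gave 1.60 Å, which is 0.04 Å too long. Pd6-C3 is 2.33 Å at the start and 2.28 Å in the transition structure. C4-C3 is 1.48 Å at the start, 1.40 Å at the saddle point and 1.35 Å at the end. At the saddle point Pd6-C4 comes to 2.12 Å; it is 2.00 Å at the start and 2.31 Å at the end. At the transition state Pd6-P2 stands at 2.35 Å; it is 2.43 Å at the start and 2.27 Å at the end. At the start Pd6-Cl5 is 2.34 Å, at the saddle point 2.40 Å, at the end 2.43 Å. The angle P2-Pd6-H3 is 88° at the saddle point and 74° at the end. The remaining steps of the cycle were left out.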